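Exam question: for the step `O=C([C@H]1C[C@@H:2]2[C:3](=O)[O:1][C@H:8]1[CH:5]=[CH:4]2)C(F)(F)F>>O=[C:3]=[O:1].O=C([C@H]1C[CH:2]=[CH:4][CH:5]=[CH:8]1)C(F)(F)F`, what is the barrier, and how many numbers can that one word cover for a single saddle point?

Two bonds have to break: C2-C3 and C8-O1. In the bicyclic reactant, C3 and O1 make up the bridge between C2 and C8, and C3 also carries a carbonyl oxygen, so the loss of both links frees that bridge as one molecule, `O=[C:3]=[O:1]`. O1-C3 rises to a double bond. The six-membered carbon ring stays behind. C2-C4 and C5-C8 each rise to a double bond, and C4-C5 drops to a single bond, which turns the ring alkene into the ring diene `O=C([C@@H]1[CH:8]=[CH:5][CH:4]=[CH:2]C1)C(F)(F)F`. The ketone with its trifluoromethyl group stands on the ring carbon next to C8 and is drawn unchanged on both sides.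

As drawn, from left to right, this step is a retro-Diels-Alder loss of carbon dioxide from the bicyclic adduct of a 2-pyrone and an alkene.

How high is the saddle point between these two ends? Does that height stay put when the kind of energy changes? And what becomes of it on the same geometries at other levels?

Unless something else is named, an energy here is an electronic energy at ωB97M-V/def2-TZVP on geometries from B3LYP-D3(BJ)/def2-SVP in the gas phase, and a barrier is counted from the reactant at its lowest located minimum. The starting figure for the step is a 40.3 kcal/mol barrier above the reactant at its lowest located minimum, in electronic energy at ωB97M-V/def2-TZVP//B3LYP-D3(BJ)/def2-SVP in the gas phase.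

Now the kinds of energy, one by one. Zero-point energy enters next, and the figure becomes a 37.8 kcal/mol barrier above the reactant at its lowest located minimum, in electronic energy with zero-point energy at ωB97M-V/def2-TZVP//B3LYP-D3(BJ)/def2-SVP in the gas phase. The enthalpy of activation is the enthalpy of the saddle point minus that of the reactant, each with its zero-point and thermal energy of motion and its pressure-volume term. Here the step has a 38.2 kcal/mol barrier above the reactant at its lowest located minimum, in enthalpy at ωB97M-V/def2-TZVP//B3LYP-D3(BJ)/def2-SVP in the gas phase. Free energy comes next, with a 36.6 kcal/mol barrier above the reactant at its lowest located minimum, in free energy (harmonic, 1 atm) at ωB97M-V/def2-TZVP//B3LYP-D3(BJ)/def2-SVP in the gas phase. For comparison, going from electronic energy to free energy (harmonic, 1 atm) at B3LYP-D3(BJ)/def2-SVP in the gas phase lowers the barrier, counted from the reactant at its lowest located minimum, by 3.7 kcal/mol. The other standard state gives a 36.6 kcal/mol barrier above the reactant at its lowest located minimum, in free energy (harmonic, 1 M) at ωB97M-V/def2-TZVP//B3LYP-D3(BJ)/def2-SVP in the gas phase. The treatment of the low modes brings a 37.1 kcal/mol barrier above the reactant at its lowest located minimum, in free energy (low modes after Grimme, 1 atm) at ωB97M-V/def2-TZVP//B3LYP-D3(BJ)/def2-SVP in the gas phase. Its counterpart in the other standard state is a 37.1 kcal/mol barrier above the reactant at its lowest located minimum, in free energy (low modes after Grimme, 1 M) at ωB97M-V/def2-TZVP//B3LYP-D3(BJ)/def2-SVP in the gas phase.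

The level is the remaining question. Side by side, on the geometries optimised at B3LYP-D3(BJ)/def2-SVP, the saddle point's and those of the minima on both sides, the barrier in electronic energy above the reactant at its lowest located minimum in the gas phase comes to 33.2 kcal/mol at B3LYP-D3(BJ)/def2-SVP, 38.4 kcal/mol at PBE0-D3(BJ)/def2-SVP, 36.4 kcal/mol at PBE0-D3(BJ)/def2-TZVP and 40.3 kcal/mol at ωB97M-V/def2-TZVP. Pair by pair, set against B3LYP-D3(BJ)/def2-SVP, PBE0-D3(BJ)/def2-SVP//B3LYP-D3(BJ)/def2-SVP raises the barrier, counted from the reactant at its lowest located minimum, by 5.2 kcal/mol, both in electronic energy in the gas phase. In the second pair, set against B3LYP-D3(BJ)/def2-SVP, PBE0-D3(BJ)/def2-TZVP//B3LYP-D3(BJ)/def2-SVP raises the barrier, counted from the reactant at its lowest located minimum, by 3.2 kcal/mol, both in electronic energy in the gas phase.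

The step ends with a reaction energy between the minima at the two ends of the path, in electronic energy at B3LYP-D3(BJ)/def2-SVP in the gas phase that comes to -8.4 kcal/mol. The path also has a reaction energy between the minima at the two ends of the path, in electronic energy at ωB97M-V/def2-TZVP//B3LYP-D3(BJ)/def2-SVP in the gas phase that comes to -5.8 kcal/mol.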